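Let's start at the reactant end of the path, with the two partners as they are drawn: `[O-][N+:8]([O-])=[C:4]1CCCC1.COCC[CH:5]=[O:3]>>COCC[C@H:5]([C:4]1([N+:8](=O)[O-])CCCC1)[O-:3]`. The step drawn here, read from left to right, is an addition of a nitronate to an aldehyde, the carbon-carbon step of the Henry reaction.

Take the nitronate first. Its ring has five carbons, C4 among them. C4 carries a double bond to N8, and N8 carries two oxygens. As drawn, N8 has a positive formal charge and each of those oxygens a negative one, which leaves one negative charge on the species overall. The second partner is an open chain: a methoxy group, two methylene groups, then the aldehyde carbon C5 with its hydrogen and its double bond to O3.

Now we compare this with the right-hand side of the arrow. C4 and C5 are joined there, so C4-C5 is the one new bond. C4 now has four single bonds, to C5, to N8 and to its two ring neighbours. C4-N8 drops to a single bond, and the bond from N8 to one of its oxygens rises to a double bond. C5-O3 drops to a single bond too, and O3 carries a negative charge. One anion and one neutral molecule go in, and one anion comes out.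

We need two conventions on the board. Unless something else is named, barriers are counted from the complex of the two partners and given in electronic energy, in a conductor-like polarizable continuum model of dimethyl sulfoxide, at B3LYP-D3(BJ)/ma-def2-SVP (with p functions on hydrogen); the geometries were optimised in that medium too. The bond orders are of Wiberg's kind, in the IAO basis.

How far apart are C4 and C5 at the opening of the stretch in which the bonds change? 5% of the way along the stretch of the path in which the bonds change, the electronic energy at B3LYP-D3(BJ)/ma-def2-SVP (with p functions on hydrogen) in a conductor-like polarizable continuum model of dimethyl sulfoxide lies 2.2 kcal/mol above the complex of the two partners; C4-C5 measures 2.66 Å (bond order 0.07).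

Then we look at C4-C5 again. 51% of the way along that stretch, the energy lies at 5.7 kcal/mol; C4-C5 measures 2.27 Å (bond order 0.22).

By what point of the stretch has C4-C5 made half of its change? C4-C5 has made half of its change by 70% of the stretch of the path in which the bonds change.

Where does the transition state lie? The transition state comes at 75% of that stretch.

How high is it? The step has a barrier that comes to 7.7 kcal/mol above the complex of the two partners, in electronic energy at B3LYP-D3(BJ)/ma-def2-SVP (with p functions on hydrogen) in a conductor-like polarizable continuum model of dimethyl sulfoxide. Beside it we write a barrier that comes to 8.6 kcal/mol above the complex of the two partners, in electronic energy at ωB97M-V/def2-TZVP//B3LYP-D3(BJ)/ma-def2-SVP (with p functions on hydrogen) in a conductor-like polarizable continuum model of dimethyl sulfoxide.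

Is this transition state early, central or late? Early or late is judged here by the bond order: the forming bond has come 59% of its way at the transition state (early under 40%, late over 60%), which makes it central; the place on the way, in per cent of the stretch, is a second measure.

We also note the shape of the path on the board. Along the path the bonds change in one stage.

What are the length and the bond order of C4-C5 on the far side of the transition state? 98% of the way along the stretch of the path in which the bonds change, the electronic energy at B3LYP-D3(BJ)/ma-def2-SVP (with p functions on hydrogen) in a conductor-like polarizable continuum model of dimethyl sulfoxide lies 6.1 kcal/mol above the complex of the two partners; C4-C5 measures 1.69 Å (bond order 0.77). For the step as a whole, the calculation finds a reaction energy that comes to 5.3 kcal/mol between the minima at the two ends of the path, in electronic energy at B3LYP-D3(BJ)/ma-def2-SVP (with p functions on hydrogen) in a conductor-like polarizable continuum model of dimethyl sulfoxide.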